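What happens to the bonds in the step `CCCc1ccccc1[C:2]1=[CH:5][C:9](=[O:7])[C:1](=[O:10])[O:4]1>>CCCc1ccccc1[C:2]([CH:5]=[C:9]=[O:7])=[O:4].[C-:1]#[O+:10]`, and how high is its barrier?

Two bonds have to break, O4-C1 and C1-C9, and as drawn no bond forms between atoms that were apart. Both of them end at C1, so this one carbon comes out of the ring, and it takes O10 with it as carbon monoxide.

The reactant `CCCc1ccccc1[C:2]1=[CH:5][C:9](=[O:7])[C:1](=[O:10])[O:4]1` is a five-membered ring of O4, C1, C9, C5 and C2. Going round it, C2 carries the aryl group, whose ring has a propyl group on the carbon next to the point of attachment. C2 is double-bonded to C5, the one ring atom that bears a hydrogen. C5 is singly bonded to C9, a ketone carbon with its oxygen O7. C9 is singly bonded to C1, the carbonyl carbon of an ester group with its oxygen O10, and O4 links C1 back to C2.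

With C1 gone, the five atoms O4, C2, C5, C9 and O7 remain as an open chain. O4 is now bonded to C2 alone, so O4-C2 rises to a double bond. C2 cannot then also keep its double bond to C5, so C5-C2 drops to a single bond. C9, cut off from C1, turns to its other carbon neighbour, and C9-C5 rises to a double bond. C9 keeps its double bond to O7 as well and stands as the middle carbon of a ketene. On the departing carbon, C1-O10 rises to a triple bond. The organic product `CCCc1ccccc1[C:2](=[O:4])[CH:5]=[C:9]=[O:7]` therefore carries the aryl group on C2, now a ketone carbon, with the ketene at C5 and C9, and `[C-]#[O+]` is the second product. All of these changes belong to one step, with one saddle point between the ring and the two products.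

How high does that saddle point stand?

No structure was relaxed in a solvent: each number there rests on single points at the gas-phase geometries and is set against the gas phase; energies are electronic, at B3LYP-D3(BJ)/def2-SVP, the barrier counted from the minimum at the reactant end of the path; 0.5 kcal/mol or less counts as about the same. The calculation gives the step a barrier of 27.7 kcal/mol in the gas phase. Acetonitrile raises the barrier by 3.4 kcal/mol in the conductor-like model and raises it by 4.6 kcal/mol in SMD. Toluene raises the barrier by 1.8 kcal/mol in the conductor-like model and raises it by 3.0 kcal/mol in SMD. Of the two solvents in the conductor-like model, acetonitrile gives the higher barrier, by 1.6 kcal/mol.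

The charges are IAO charges. The labelled atoms are C1 and O10 of the ester group, the ring oxygen O4, the ring carbons C2, C5 and C9, and the ketone oxygen O7; at them O4-C1 and C1-C9 break, O4-C2 and C9-C5 rise to double bonds, C1-O10 rises to a triple bond, and C5-C2 drops to a single bond. At the transition state the labelled atoms bear about as much charge, signs aside, as at the reactant end of the path. Of every 100 steps computed alike whose labelled atoms bear about as much charge, signs aside, at the transition state, acetonitrile in the conductor-like model lowers the barrier in 46, leaves it about the same in 36 and raises it in 18: this step is one of the 18 with the higher barrier; in SMD acetonitrile raises this step's barrier.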